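`C/[CH:4]=[N+:3](/C)[O-:7].C/[N:2]=[CH:6]/CC(F)F`

How high is the barrier of the step below, and what does that number depend on? In the nitrone, C4 carries a methyl group and a hydrogen and is double-bonded to N3. N3 bears the positive charge and a methyl group of its own, and it is joined to O7, which bears the negative charge. In the imine, N2 carries a methyl group and is double-bonded to C6, and C6 carries a hydrogen and a difluoroethyl group. The step as drawn is `C/[CH:4]=[N+:3](/C)[O-:7].C/[N:2]=[CH:6]/CC(F)F>>C[C@@H:4]1[N:3](C)[O:7][C@H:6](CC(F)F)[N:2]1C`. C4 and O7 are the two ends of the unit C4, N3, O7, while N2 and C6 are the two atoms of the imine double bond. The new bonds are C4-N2 and O7-C6, and the product holds a ring of five atoms. C4-N3 and N2-C6 each drop to a single bond.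

The step drawn here, read from left to right, is a 1,3-dipolar cycloaddition of a nitrone to an imine.

Three questions remain open. How high does the saddle point lie? From which minimum is that height counted? What happens to the number at other levels?

For the height, energies are given in electronic energy at ωB97M-V/def2-TZVP//B3LYP-D3(BJ)/def2-SVP in the gas phase, unless something else is named, and a barrier is counted from the separated molecules. On this convention the calculation finds an 11.5 kcal/mol barrier in electronic energy above the separated molecules at ωB97M-V/def2-TZVP//B3LYP-D3(BJ)/def2-SVP in the gas phase.

The two molecules can also meet in a complex, and this minimum offers a second starting point. Counted from there, the same saddle point has a 19.2 kcal/mol barrier in electronic energy above the complex of the two partners at ωB97M-V/def2-TZVP//B3LYP-D3(BJ)/def2-SVP in the gas phase. How far apart do the two zeros lie? Counted from the complex of the two partners the barrier in electronic energy at B3LYP-D3(BJ)/def2-SVP in the gas phase is 10.7 kcal/mol higher than counted from the separated molecules. Keep basis-set superposition in mind: with a double-zeta basis, partners that sit close use each other's basis functions, so the complex and the saddle point both come out a few kcal/mol too low relative to the separated molecules.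

The next question concerns the level of theory, with the structures left untouched. With the saddle point and the minima on both sides kept as optimised at B3LYP-D3(BJ)/def2-SVP, the barrier in electronic energy above the separated molecules in the gas phase comes to 6.2 kcal/mol at B3LYP-D3(BJ)/def2-SVP, 11.1 kcal/mol at PBE0-D3(BJ)/def2-TZVP, 7.8 kcal/mol at ωB97X-D/def2-SVP and 11.5 kcal/mol at ωB97M-V/def2-TZVP. Each shift can also be stated on its own: going from B3LYP-D3(BJ)/def2-SVP to PBE0-D3(BJ)/def2-TZVP//B3LYP-D3(BJ)/def2-SVP, in electronic energy in the gas phase, raises the barrier, counted from the separated molecules, by 4.9 kcal/mol. Likewise, going from B3LYP-D3(BJ)/def2-SVP to ωB97X-D/def2-SVP//B3LYP-D3(BJ)/def2-SVP, in electronic energy in the gas phase, raises the barrier, counted from the separated molecules, by 1.6 kcal/mol.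

Where does the step lead once the ring has closed? The step has a reaction energy in electronic energy between the minima at the two ends of the path at B3LYP-D3(BJ)/def2-SVP in the gas phase that comes to -12.2 kcal/mol. The same step has a reaction energy in electronic energy between the minima at the two ends of the path at ωB97M-V/def2-TZVP//B3LYP-D3(BJ)/def2-SVP in the gas phase that comes to -17.4 kcal/mol.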